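What barrier and what transition state belong to the step `O=[c:8]1[o:6][c:9](C(F)(F)F)[n:3][n:1]1C1CC1>>O=[C:8]=[O:6].FC(F)(F)[C:9]#[N+:3][N-:1]C1CC1`?

The forecaster could see the structures, the bonds that change, the level, the medium and the question; it could see no number of the calculation, neither an energy nor a length nor a bond order.

The drawing offers this much. The reactant `O=[c:8]1[o:6][c:9](C(F)(F)F)[n:3][n:1]1C1CC1` is a five-membered ring of C8, O6, C9, N3 and N1. C8 carries the exocyclic oxygen, C9 carries the trifluoromethyl group, and N1 carries the cyclopropyl group. Going round the ring, O6 joins C8 to C9, N3 is bonded to C9 and N1, and N1 closes the ring back to C8. Two ring bonds break, C9-O6 and N1-C8. C8 departs with O6 and its exocyclic oxygen as carbon dioxide, `O=C=O`. C9, N3 and N1 stay joined in the second product, `FC(F)(F)[C:9]#[N+:3][N-:1]C1CC1`, which has the trifluoromethyl group at one end and the cyclopropyl group at the other, with a formal positive charge on N3 and a formal negative charge on N1. As drawn, from left to right, this step is a loss of carbon dioxide from a 1,3,4-oxadiazol-2(3H)-one to a nitrile imine.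

Three questions stand open at this point: how long the two breaking bonds are at the transition state, where that transition state lies along the path, and how high it lies. The forecaster reasoned that the trifluoromethyl group on C9 would weaken C9-O6 and make that bond willing to break. It expected C9-O6 to be strongly stretched at the transition state. The forecaster judged N1-C8 to be an amide-like bond that would keep its character with the carbonyl for as long as possible, and it expected that bond to stay the shorter of the two. The forecaster reasoned that the dipole product would lie high in energy and that the transition state should therefore resemble the products and stand late. The forecaster argued that the ring and the carbamate-type carbon C8 would have to give up their stabilization, and that this loss would be paid for in the barrier.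

Now the energy. What follows is electronic energy at ωB97M-V/def2-TZVP on geometries from B3LYP-D3(BJ)/def2-SVP in the gas phase, with each barrier counted from the minimum at the reactant end of the path, wherever nothing else is named. For this step the calculation gives a barrier that comes to 67.5 kcal/mol above the minimum at the reactant end of the path, in electronic energy at ωB97M-V/def2-TZVP//B3LYP-D3(BJ)/def2-SVP in the gas phase. The blind forecast of 36.0 kcal/mol for the barrier in electronic energy above the minimum at the reactant end of the path at ωB97M-V/def2-TZVP//B3LYP-D3(BJ)/def2-SVP in the gas phase came out 31.5 kcal/mol too low. The step as a whole comes to a 43.2 kcal/mol reaction energy between the minima at the two ends of the path, in electronic energy at ωB97M-V/def2-TZVP//B3LYP-D3(BJ)/def2-SVP in the gas phase.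

The optimised saddle point has a single imaginary frequency of 379i cm-1, and the path has a single stage.

Next, the geometry of the two breaking bonds. On the oxygen side the path opens with C9-O6 measuring 1.35 Å at the reactant end of the path and reaches C9-O6 measuring 2.24 Å at the transition state. The forecast of 2.00 Å for C9-O6 came out 0.24 Å too short. The nitrogen side opens with N1-C8 measuring 1.38 Å at the reactant end of the path and reaches N1-C8 measuring 1.83 Å at the transition state. The forecast of 1.80 Å for N1-C8 came out 0.03 Å too short, which counts as a hit.

The motion across the saddle point involves both breaking bonds: C9-O6 makes up 52% of the stretching of the two breaking bonds in the imaginary mode, and N1-C8 makes up 48% of the stretching of the two breaking bonds in the imaginary mode.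

The electronic structure comes next. The charges are IAO charges and the bond orders are of Wiberg's kind, in the IAO basis, at B3LYP-D3(BJ)/def2-SVP. Beside the breaking bonds, the saddle point shows a C9-N3 bond order of 1.97 at the transition state, a C8-O6 bond order of 1.63 and an N3-N1 bond order of 1.47. On the atoms of the breaking bonds, the computed charges run as follows. C9 carries 0.24 e on C9 at the reactant end of the path, then 0.06 e on C9 at the transition state. O6 carries -0.29 e on O6 at the reactant end of the path, then -0.43 e on O6 at the transition state. C8 carries 0.54 e on C8 at the reactant end of the path, then 0.59 e on C8 at the transition state. N1 carries -0.05 e on N1 at the reactant end of the path, then -0.09 e on N1 at the transition state.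

How far have the two breaking bonds come? The bond order of C9-O6 at the transition state, 0.20, is smaller than that of N1-C8, 0.45. In terms of progress, C9-O6 stands at 82% of its change in bond order at the transition state, and N1-C8 stands at 61% of its change in bond order. On average the two breaking bonds stand at 71% of their change in bond order. The blind forecast that the transition state would be late holds: the transition state is late.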